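In `COCCC[C:1](C)([CH3:8])[S@:9](C)=[O:2]>>COCCC[C:1](C)=[CH2:8].C[S:9][OH:2]`, the reactant carbon C1 bears the sulfur S9, two methyl groups and a chain of three methylene units that ends in a methoxy group. As drawn, from left to right, this step is a sulfoxide syn elimination. One of the two methyl carbons on C1 is C8, and H8 is one of its hydrogens. The sulfur S9, drawn as a stereocentre, carries the oxygen O2 and a methyl group of its own. Along the drawn bonds of `COCCC[C:1](C)([CH3:8])[S@:9](C)=[O:2]`, the path from H8 to O2 runs through C8, C1 and S9. In this step the H8-C8 bond breaks, the C1-S9 bond breaks, and the new H8-O2 bond forms. The C8-C1 bond rises to a double bond, and the S9-O2 bond drops to a single bond. One molecule thus gives two: the alkene `[CH2:8]=[C:1](C)CCCOC`, whose C8 is now a terminal methylene end, and the sulfenic acid `C[S:9][OH:2]`, whose O2 now bears the former H8.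
Geometries from B3LYP-D3(BJ)/def2-SVP; on them electronic energies in the gas phase, barriers from the reactant at its lowest located minimum. The barrier of this step: 26.3 kcal/mol at B3LYP-D3(BJ)/def2-SVP; 30.0 kcal/mol at B3LYP-D3(BJ)/def2-TZVP; the move, +3.7 kcal/mol. The median move among 121 steps of its class computed alike is +6.1 kcal/mol; eight of ten of those steps lie between +5.0 kcal/mol and +7.2 kcal/mol: this step lies under the lower end of that span. Add the class's median to a barrier at B3LYP-D3(BJ)/def2-SVP: in eight of ten or more of these steps the sum lay within 1.1 kcal/mol of the barrier at B3LYP-D3(BJ)/def2-TZVP; on a next step of the class allow for as much. If nothing is added, this step's barrier at B3LYP-D3(BJ)/def2-SVP is 3.7 kcal/mol off the one at B3LYP-D3(BJ)/def2-TZVP; counting the median in, the sum is 32.4 kcal/mol, the distance 2.4 kcal/mol: outside the allowance. This step is not among the 121 steps counted.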